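`C/[N+:3]([CH2-:4])=[CH:5]/[C:9](C)=O.C/[CH:7]=[N:6]/C`

The single change sits on C5 of the dipole: an acetyl group in one reaction, a cyano group in the other. The acetyl reaction is drawn as `C/[N+:3]([CH2-:4])=[CH:5]/[C:9](C)=O.C/[CH:7]=[N:6]/C>>C[N:3]1[CH2:4][N:6](C)[C@@H:7](C)[C@H:5]1[C:9](C)=O`. The cyano member starts from `[CH2-:4]/[N+:3](C)=[CH:5]\C#N` and meets the same imine, `C/[CH:7]=[N:6]/C`. The methyl groups on N3, N6 and C7 stay put in both.

Reading the drawing, two bonds form: C5-C7 and C4-N6. The imine's C7-N6 drops to a single bond, and so does the dipole's N3-C5. The product, `C[C:9](=O)[C@@H:5]1[C@H:7](C)[N:6](C)[CH2:4][N:3]1C` in the acetyl case, carries a ring of five atoms. The swapped group stands directly on an atom that gains a bond, and C4, at the other end of the dipole, sits two bonds away from C5.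

What does the swap do to the barrier? Does the bond at C5 meet the transition state at a different distance? Does C4-N6, away from the group, respond as well? And where does each reaction end?

For the energies, unless the sentence names something else, read every energy as electronic energy at ωB97M-V/def2-TZVP on geometries from B3LYP-D3(BJ)/def2-SVP in the gas phase and every barrier as measured from the separated molecules. Going from the cyano member to the acetyl member raises the barrier in electronic energy above the separated molecules at ωB97M-V/def2-TZVP//B3LYP-D3(BJ)/def2-SVP in the gas phase by 1.6 kcal/mol, from 5.0 kcal/mol to 6.6 kcal/mol.

Now the two transition states, one bond at a time. For what comes next, the bond orders are of Wiberg's kind, in the IAO basis and the charges are IAO charges, at B3LYP-D3(BJ)/def2-SVP. I start at the carbon carrying the group, with C5-C7: C5-C7 at the transition state of the acetyl member, 3.07 Å, is longer than that bond at the transition state of the cyano member, 2.59 Å. Then the other new bond: C4-N6 at the transition state of the cyano member, 2.04 Å, is longer than that bond at the transition state of the acetyl member, 1.92 Å. For the acetyl member, which of its two new bonds has come further? C4-N6 is further along than C5-C7 at the transition state of the acetyl member. As for the place on the path, the transition state is early in both members.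

Next, the atoms that meet in the second new bond. Looking at the imine nitrogen, the charge on N6 at the transition state of the acetyl member, -0.21 e, is more positive than that at the transition state of the cyano member, -0.26 e. At the carbon end of that bond, the cyano member shows a charge of -0.11 e on C4 at the transition state of the cyano member and the acetyl member shows a charge of -0.09 e on C4 at the transition state of the acetyl member. For the two carbons of the other new bond, the two members are about the same in the charge on C5 and the charge on C7, all at the transition state.

At the end of the step stands the ring product, and the reaction energy in electronic energy between the separate, relaxed molecules of the two sides at ωB97M-V/def2-TZVP//B3LYP-D3(BJ)/def2-SVP in the gas phase for the acetyl member, -45.5 kcal/mol, is higher than that for the cyano member, -50.1 kcal/mol.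

How does the C4-N6 distance at the transition state go with the barrier in this pair?

In this pair the lower barrier in electronic energy above the separated molecules at ωB97M-V/def2-TZVP//B3LYP-D3(BJ)/def2-SVP in the gas phase goes with the longer C4-N6 distance at the transition state.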